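`C[CH:8]=[N+:9]=[N-:7].C[C:1]#[C:6]C(F)(F)F>>C[C@@H:8]1[N:9]=[N:7][C:1](C)=[C:6]1C(F)(F)F`

`C[CH:8]=[N+:9]=[N-:7].COC[C:6]#[C:1]C>>COC[C:6]1=[C:1](C)[N:7]=[N:9][C@H:8]1C`

The two reactions shown share their class: either one, taken from left to right as drawn, is a 1,3-dipolar cycloaddition of a diazo compound to an alkyne.

One group separates the two reactions: C6 carries a trifluoromethyl group in the trifluoromethyl member and a methoxymethyl group in the methoxymethyl member. The left-hand side of each reaction holds two molecules. One is the diazo compound, a chain of C8, N9 and N7 with a methyl group on C8. The other is the alkyne, with C1 and C6 joined by the triple bond and a methyl group on C1. The right-hand side of each holds a single molecule, a five-membered ring of C8, N9, N7, C1 and C6.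

The bond changes are the same in both members. Two bonds form: C8-C6 and N7-C1. C8-N9 drops to a single bond. C6-C1 is a triple bond on the left-hand side and a double bond on the right-hand side.

The changed group sits directly on C6 on both sides, and C6 is an atom whose bonds change. In the trifluoromethyl member, the carbon bearing the three fluorines is attached to C6. In the methoxymethyl member, a methylene carbon is attached to C6, and the oxygen lies one atom beyond it.

Which member has the lower, that is the more negative, reaction energy is said only for differences above 1.0 kcal/mol; reactants and products keep their gas-phase structures, and the solvent model is applied to these in a single-point calculation; the level B3LYP-D3(BJ)/def2-SVP and electronic energy are common to the four reaction energies; one definition serves both members: right-hand side less left-hand side, taken between the separate, relaxed molecules of the two sides.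

The trifluoromethyl member's reaction energy in the gas phase amounts to -59.6 kcal/mol, the methoxymethyl member's to -56.8 kcal/mol: the trifluoromethyl member is lower in reaction energy by 2.8 kcal/mol.

For the reaction energy in a conductor-like polarizable continuum model of acetonitrile the calculation returns -59.8 kcal/mol for the trifluoromethyl member and -57.9 kcal/mol for the methoxymethyl member: the trifluoromethyl member is lower in reaction energy by 1.9 kcal/mol.

The difference, the methoxymethyl member's reaction energy less the trifluoromethyl member's, is itself a reaction energy: that of a formal exchange, the methoxymethyl member's reaction run forwards and the trifluoromethyl member's run backwards.

Putting the conductor-like model of acetonitrile in place of the gas phase shifts the trifluoromethyl member's reaction energy by -0.2 kcal/mol and the methoxymethyl member's by -1.1 kcal/mol; with its sign, the difference is +2.8 kcal/mol before and +1.9 kcal/mol after the change, 0.9 kcal/mol apart.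

The count for this class covers 566 pairs built from 491 reactions: the median sizes are 1.1 kcal/mol for the shift of a reaction energy and 0.6 kcal/mol for the change of a difference; in eight pairs out of ten the change stays at 1.5 kcal/mol or less; of 448 pairs with a lower member in the gas phase, that member is still the lower in the conductor-like model of acetonitrile in 386, the other one in 2, and the call is too close in 60; this pair is one of the pairs counted for the class.

Given a further pair from this class, take the difference in the conductor-like model of acetonitrile to be its value in the gas phase: within 1.5 kcal/mol of that value eight times out of ten; in 386 of the 448 ranked pairs the lower member stays the same; single reaction energies are shifted more, but less than twice as much: 1.1 kcal/mol against 0.6 kcal/mol in the median; the counts compare one setting with the other and give no verdict on the continuum model.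

This pair: a change of 0.9 kcal/mol in the difference, within the 1.5 kcal/mol that covers eight pairs in ten; the ranking is the same both times: the trifluoromethyl member lies lower in the gas phase and in the conductor-like model of acetonitrile.

How often such an estimate holds was counted on some computed cases of the class; for further cases it may hold less often.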